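On the board we have a ketene with an ethyl and a methyl group on its far carbon, and beside it cyclopropene, a three-membered ring with one double bond. The labelled reaction is `CC[C:6](C)=[C:7]=O.C1[CH:4]=[CH:9]1>>CC[C@@:6]1(C)[C:7](=O)[C@@H:4]2C[C@H:9]12`. The product is a cyclobutanone fused to the cyclopropane ring. Two bonds form, C6-C9 and C7-C4. To fix the names, partner A is `CC[C:6](C)=[C:7]=O`, which bears C6 and C7, and partner B is `[CH:9]1=[CH:4]C1`, which bears C4 and C9. In the calculation, at the reactant end of the path the two partners lie side by side in one complex.

The IAO charges on the labelled atoms, at B3LYP-D3(BJ)/def2-SVP, in e, each at the reactant end of the path, at the transition state and at the product end: C6 -0.19, -0.10, -0.01; C7 0.40, 0.29, 0.37; C4 -0.14, -0.13, -0.19; C9 -0.14, -0.06, -0.12.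

C7 is the central carbon of the ketene, held between the carbonyl oxygen and the substituted carbon, and among the labelled atoms C7 has become more negative by 0.11 e on the way to the transition state, more than any other. Looking at the cyclopropene, with its two ring alkene carbons and its methylene group, we see that partner B as a whole bears a net charge of +0.19 e at the transition state: it has given up that much negative charge to the other partner.

Bond by bond, the Wiberg order (IAO basis, at B3LYP-D3(BJ)/def2-SVP) at the reactant end of the path, the transition state, the product end: C6-C9 0.00, 0.13, 0.96; C7-C4 0.00, 0.46, 1.00; C6-C7 1.70, 1.49, 0.91; C4-C9 1.96, 1.44, 0.90.

C7-C4 joins the carbonyl carbon to one alkene carbon of the three-membered ring, while C6-C9 joins the carbon bearing ethyl and methyl to the other alkene carbon; of the bonds that form or break, C7-C4, which forms, has come furthest at the transition state, 46% of its change in bond order, and C6-C9, which forms, least, 14%. The synchronicity at the transition state is 0.46: it is counted only over the bonds that form or break (C6-C9 and C7-C4), not over those that only change their order, and 1 would mean that all of them have gone through the same share of their change in bond order. Reactant end of the path, transition state, product end: in that order, the sum of the Wiberg orders of the changing bonds that end at one atom: C7 (C7-C4 and C6-C7): 1.70, 1.95, 1.91, the transition state's neither the lowest nor the highest of the three by as much as 0.10.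

For the climb from the ketene and the cyclopropene to the saddle point, we have a barrier of 19.6 kcal/mol in electronic energy above the separated molecules at ωB97M-V/def2-TZVP//B3LYP-D3(BJ)/def2-SVP in the gas phase.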